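Here is our problem for the whiteboard: `C[NH:3][CH:8]1[O:6][CH:5]1O>>C[NH:3][CH:5](O)[CH:8]=[O:6]`. How high is the barrier above the reactant, and is the transition state early, central or late? We want the answer in the following convention. Bond orders (Wiberg, IAO basis) and IAO charges are ours, at B3LYP-D3(BJ)/def2-SVP on the geometries of the RGD1 data set. The saddle point and the energies are that set's own: electronic energies at B3LYP-D3/TZVP in the gas phase, each side as the set optimised it. The set assigned the saddle point to this reaction with a trained classifier, and it reports no path followed from it at a DFT level.

We read the structures. In the reactant `C[NH:3][CH:8]1[O:6][CH:5]1O`, C8, O6 and C5 make a three-membered ring; C8 carries the methylamino nitrogen N3, and C5 carries a hydroxyl group. In the product `C[NH:3][CH:5](O)[CH:8]=[O:6]`, N3 sits on C5 beside the hydroxyl group, and C8 is an aldehyde carbon. So C5-N3 forms, C5-O6 breaks, C8-N3 breaks, and C8-O6 rises to a double bond. The reacting atoms N3, C8, O6 and C5 form a ring of four atoms at the saddle point.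

What does that saddle point look like? The optimised structure has lengths of 2.15 Å for C5-N3 and 2.26 Å for C5-O6 and 1.53 Å for C8-N3 at the transition state. How far has each bond come in its change? For the ring bond to oxygen, C5-O6 has made 79% of its change in bond order. For the two bonds to nitrogen, C5-N3 has made 33% of its change in bond order, and C8-N3 has made 28% of its change in bond order. Where does that place the saddle point as a whole? We find that on average the three forming and breaking bonds stand at 47% of their change in bond order, and the transition state is central.

Now the energies. How high is the climb? The calculation gives a 38.3 kcal/mol barrier above the reactant. Between the two sides we have a -22.2 kcal/mol reaction energy. For the way back we read a 60.5 kcal/mol reverse barrier above the product.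

Answer: a barrier of 38.3 kcal/mol above the reactant at B3LYP-D3/TZVP; a central transition state.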